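`CCC[N+:3]([B-:6](F)(F)[CH2:1][CH:7]=[CH2:5])=[CH2:8]>>CCC[N:3]([B:6](F)F)[CH2:8][CH2:5][CH:7]=[CH2:1]`

`COC(=O)C[N+:3]([B-:6](F)(F)[CH2:1][CH:7]=[CH2:5])=[CH2:8]>>COC(=O)C[N:3]([B:6](F)F)[CH2:8][CH2:5][CH:7]=[CH2:1]`

Each of the two reactions drawn here, read from left to right, is a transfer of the allyl group from boron to the imine carbon within the adduct of an allylborane with an imine, over a ring of six, giving an aminoborane.

The single change between the two structures is the group on N3: a propyl chain in the propyl member and, in the (methoxycarbonyl)methyl member, a methylene carbon that joins N3 to a methyl ester. Each reactant has a boron atom, B6, with a formal negative charge, bonded to two fluorines, to N3 and to the allyl chain C1, C7, C5, whose C5-C7 bond is double. N3 has a formal positive charge and a double bond to the methylene carbon C8. In both members a new bond forms between C5 and C8, and the C1-B6 bond breaks. The C5-C7 bond drops to a single bond, the C7-C1 bond rises to a double bond, and the N3-C8 bond drops to a single bond. The varied group takes part in none of these changes: it stays on N3, and N3 stands directly next to C8, which gains a bond, and B6, which loses one. In each neutral product, N3 carries the varied group, the boron atom with its two fluorines, and a four-carbon chain running from C8 through C5 and C7 to C1, which ends in a terminal double bond.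

The energies at both levels rest on the geometries optimised at B3LYP-D3(BJ)/def2-SVP; all barriers here are electronic energies in the gas phase; a barrier means, for both members, the height above the reactant at its lowest located minimum; a gap is called only where it is larger than 1.0 kcal/mol.

The propyl member's barrier stands at 5.8 kcal/mol and the (methoxycarbonyl)methyl member's at 4.4 kcal/mol at B3LYP-D3(BJ)/def2-SVP: the two lie 1.4 kcal/mol apart, and the (methoxycarbonyl)methyl member has the lower barrier.

At B3LYP-D3(BJ)/def2-TZVP the calculation gives 7.2 kcal/mol for the propyl member and 5.6 kcal/mol for the (methoxycarbonyl)methyl member: the (methoxycarbonyl)methyl member has the lower barrier, by 1.6 kcal/mol.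

Between B3LYP-D3(BJ)/def2-SVP and B3LYP-D3(BJ)/def2-TZVP the two barriers move by +1.4 kcal/mol (the propyl member) and +1.2 kcal/mol (the (methoxycarbonyl)methyl member); the (methoxycarbonyl)methyl member's barrier less the propyl member's makes a gap of -1.4 kcal/mol before the change and of -1.6 kcal/mol after, a move of 0.2 kcal/mol.

Taking the counted pairs of the class together, 182 pairs of 134 reactions, 1.4 kcal/mol is the median size of a barrier's move and 0.2 kcal/mol that of a gap's; eight of ten gaps move by 0.5 kcal/mol or less; the order that is called at B3LYP-D3(BJ)/def2-SVP, in 117 pairs, stands at B3LYP-D3(BJ)/def2-TZVP in 109, is turned round in none and is too close to call in 8; the class's count takes in this pair too.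

With a further pair of the class in view, take the gap at B3LYP-D3(BJ)/def2-SVP as the estimate of the gap at B3LYP-D3(BJ)/def2-TZVP, usually to within 0.5 kcal/mol; a single barrier is another matter: its median move, 1.4 kcal/mol, is at least twice the gap's, 0.2 kcal/mol; what is counted is what the change of level does to a pair's gap, not the error of either level.

For this pair the gap's move is 0.2 kcal/mol: within the 0.5 kcal/mol that covers eight cases of ten; the order of the two holds, with the (methoxycarbonyl)methyl member the lower at B3LYP-D3(BJ)/def2-SVP as at B3LYP-D3(BJ)/def2-TZVP.

How often such an estimate holds was counted on some computed cases of the class; for further cases it may hold less often.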